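Start with the bonds that have to be made and broken, named by their atom labels, in `CCCc1ccc(-[c:3]2[n:7][n:8][n:4](C)[n:5]2)cc1>>CCCc1ccc([C:3]#[N+:5][N-:4]C)cc1.[N:7]#[N:8]`. The step drawn here, read from left to right, is a loss of dinitrogen from a 2,5-disubstituted tetrazole to a nitrile imine.

So which bonds are they? C3-N7 breaks and N4-N8 breaks, and those are the two bonds lost. Is any bond made between atoms that were apart? None is: you will find no new connection anywhere in the drawing, and every change lies inside the five-membered ring of the reactant.

Walk round that ring with me. It holds one carbon and four nitrogens: C3, N7, N8, N4 and N5, in that order, with N5 joined back to C3. What sits on these atoms? C3 carries a benzene ring, and that benzene ring carries a propyl chain at the para position. N4 carries a methyl group. N7, N8 and N5 carry no substituent. You can see that the two substituted ring atoms, C3 and N4, are linked on one side by N5 alone and on the other by the pair N7 and N8.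

Which part of the ring is cut out, then? The two bonds that break are the two that tie the pair N7 and N8 to the rest: C3-N7 on one side, N4-N8 on the other.

What is new on the right-hand side? The five-membered ring is gone. N7 and N8 stand alone as dinitrogen, with N8-N7 drawn as a triple bond. The other product is an open chain: C3 bears the benzene ring and a triple bond to N5, N5 bears a formal positive charge, and N4 bears the methyl group and a formal negative charge.

Both barriers count from the minimum at the reactant end of the path, at B3LYP-D3(BJ)/def2-SVP, with geometries and harmonic frequencies of that level, as an ideal gas at 298.15 K and 1 atm; in this class one molecule passes through the saddle point. Added here are the changes in zero-point energy and thermal enthalpy and the entropy term, which is minus the temperature times the change in entropy. This reaction's barrier: 44.0 kcal/mol in electronic energy, 39.0 kcal/mol in free energy; the correction is -5.0 kcal/mol. The entropy term alone comes to -1.9 kcal/mol: a single molecule keeps its translation and nearly all its rotation on the way to the saddle point. Over 56 counted reactions of the class: a median of -4.3 kcal/mol, -4.9 kcal/mol to -3.9 kcal/mol for four in five; here it lies under that range. For a further reaction of the class: its electronic barrier less 4.3 kcal/mol, margin 0.6 kcal/mol: enough in at least four of five counted reactions. For this reaction the median correction gives 39.7 kcal/mol, the computed barrier 39.0 kcal/mol: a gap of 0.7 kcal/mol, outside the margin.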